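Bonds to make and break in `c1cc(-[c:6]2nc[cH:3][n:8][n:9]2)co1.Fc1cccc([C:7]#[CH:1])c1>>Fc1cccc(-[c:7]2[c:6](-c3ccoc3)nc[cH:3][cH:1]2)c1.[N:9]#[N:8]`: C3-C1 and C6-C7 form, C3-N8 and N9-C6 break.

As drawn, from left to right, this step is a Diels-Alder reaction of a triazine or pyridazine with an alkyne in which dinitrogen leaves in the same kinetic step. From the saddle point the path followed at this level leads down to the aromatic ring and dinitrogen and passes the bicyclic adduct's geometry without stopping at a minimum.

Take the left-hand ring, `[cH:3]1cn[c:6](-c2ccoc2)[n:9][n:8]1`: six members, three of them nitrogen and three carbon. Going round it from C6, the atoms are N9, N8, C3, an unlabelled ring carbon with its hydrogen, and an unlabelled nitrogen, which closes back onto C6. C3 and C6 stand across the ring from each other, with the adjacent nitrogens N8 and N9 between them on one side. C3 carries a hydrogen. C6 carries a furan ring, attached through the furan carbon beta to its oxygen.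

The partner, `[CH:1]#[C:7]c1cccc(F)c1`, is a terminal alkyne. C1 carries a hydrogen, and C7 carries a phenyl ring with a fluorine meta to the alkyne. The pairing as drawn joins C1 to C3 and C7 to C6, so the hydrogen-bearing carbons meet and the two ring-bearing carbons meet.

N8 and N9 leave as `[N:9]#[N:8]`, a triple bond between them. What is new in `Fc1cccc(-[c:7]2[cH:1][cH:3]cn[c:6]2-c2ccoc2)c1` is a pyridine ring, in which the two alkyne carbons stand where N8 and N9 stood. C6 now bears the furan ring and C7 the fluorophenyl ring, side by side, while C3 and C1 are neighbours with one hydrogen each. C1-C7, a triple bond in the alkyne, is a ring bond here.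

Gas phase, electronic energies, barriers from the separated molecules; the geometries come from B3LYP-D3(BJ)/def2-SVP. From B3LYP/def2-SVP to B3LYP-D3(BJ)/def2-SVP this step's barrier goes from 30.0 kcal/mol to 15.2 kcal/mol: by -14.8 kcal/mol. In its class the 296 steps computed alike have a median move of -10.0 kcal/mol; eight of ten are found in the span from -11.9 kcal/mol to -8.5 kcal/mol: this step lies under the lower end of that span. Take the barrier at B3LYP/def2-SVP of a next step computed alike and add the median of its class; the barrier at B3LYP-D3(BJ)/def2-SVP should lie within 1.9 kcal/mol of that: among the steps counted the allowance covered eight of ten or more. The bare distance between this step's two barriers is 14.8 kcal/mol; adding the median gives 20.0 kcal/mol and leaves 4.8 kcal/mol: outside the allowance. None of the 296 steps counted is this step.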